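The molecule holds a four-membered ring, and the substituents on that ring define the problem: `C=[C:3]1[O:1][C:8](=O)[C@:7]1(C)C(=O)C(F)(F)F`. Going round the ring, the atoms run C3, O1, C8 and C7. C3 carries an exocyclic methylene group and is bonded to the ring oxygen O1. C8 is a carbonyl carbon and is bonded to O1 as well, so the ring is a lactone. C7 is quaternary: beside its ring bonds to C8 and C3 it bears a methyl group and a trifluoroacetyl group.

The ring can come apart in two ways. One is the loss of carbon dioxide, `C=[C:3]1[O:1][C:8](=O)[C@:7]1(C)C(=O)C(F)(F)F>>C=[C:3]=[C:7](C)C(=O)C(F)(F)F.O=[C:8]=[O:1]`. There C7-C8 and O1-C3 break, while C7-C3 rises to a double bond and C8-O1 rises to a double bond. The other is the loss of a ketene, `C=[C:3]1[O:1][C:8](=O)[C@@:7]1(C)C(=O)C(F)(F)F>>C=[C:3]=[O:1].C[C:7](C(=O)C(F)(F)F)=[C:8]=O`. There C7-C3 and C8-O1 break, while C7-C8 rises to a double bond and O1-C3 rises to a double bond. Each path thus breaks the two ring bonds that the other keeps. The two paths are drawn from mirror images of the lactone, but either enantiomer can take either path.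

From the structures alone, a forecaster weighed the two fragment pairs. The forecaster reasoned that C7-C8 would be weak, lying next to two carbonyl groups at a quaternary carbon. The forecaster argued that the loss of carbon dioxide would release an exceptionally stable fragment, and that this pull should reach the transition state. The ketene path should give two relatively high-energy cumulenes, and it reasoned that these would pass on little such pull. The forecaster expected that the loss of carbon dioxide would have the clearly lower barrier, and it guessed a size for the gap.

The level is ωB97M-V/def2-TZVP//B3LYP-D3(BJ)/def2-SVP in the gas phase and the energies are given in electronic energy, unless something else is named; a barrier is counted from the reactant at its lowest located minimum. On the ordering of the two paths, the blind forecast that the loss of carbon dioxide path would have the lower barrier holds: the barrier in electronic energy above the reactant at its lowest located minimum at ωB97M-V/def2-TZVP//B3LYP-D3(BJ)/def2-SVP in the gas phase on the loss of carbon dioxide path, 44.5 kcal/mol, is lower than that on the loss of a ketene path, 49.0 kcal/mol. The blind forecast of 7.0 kcal/mol for the gap by which the loss of carbon dioxide path would lie below the other, both barriers taken in electronic energy above the reactant at its lowest located minimum at ωB97M-V/def2-TZVP//B3LYP-D3(BJ)/def2-SVP in the gas phase, came out 2.5 kcal/mol too large.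

Geometry and charge distribution at the two saddle points come next. By bond order is meant the Wiberg bond order in the IAO basis, by charge the IAO charge, at B3LYP-D3(BJ)/def2-SVP. The optimised structure on the carbon dioxide side has lengths of 2.00 Å for C7-C8 and 1.92 Å for O1-C3 at the transition state of the loss of carbon dioxide path. Its counterpart on the ketene side has lengths of 1.84 Å for C7-C3 and 2.20 Å for C8-O1 at the transition state of the loss of a ketene path. Within that second structure, C8-O1 is further along than C7-C3 at the transition state of the loss of a ketene path. The transition state is late in both paths.

Returning to the energies, the barrier in electronic energy above the reactant at its lowest located minimum at ωB97M-V/def2-TZVP//B3LYP-D3(BJ)/def2-SVP in the gas phase of the loss of a ketene path lies 4.5 kcal/mol above that of the loss of carbon dioxide path. The loss of carbon dioxide path is favoured over the loss of a ketene path, of the paths computed. With the energies taken on the geometry's own footing, the barrier in electronic energy above the reactant at its lowest located minimum at B3LYP-D3(BJ)/def2-SVP in the gas phase on the loss of carbon dioxide path, 40.6 kcal/mol, is lower than that on the loss of a ketene path, 46.1 kcal/mol. Turning from the saddle points to the separated products, the reaction energy in electronic energy between the separate, relaxed molecules of the two sides at ωB97M-V/def2-TZVP//B3LYP-D3(BJ)/def2-SVP in the gas phase on the loss of a ketene path, 17.9 kcal/mol, is higher than that on the loss of carbon dioxide path, -6.7 kcal/mol.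

The charges then set the two saddle points side by side, one atom at a time. On the ring carbons C7 and C8, the charge on C7 at the transition state of the loss of a ketene path, -0.15 e, is more positive than that at the transition state of the loss of carbon dioxide path, -0.19 e, and the charge on C8 at the transition state of the loss of a ketene path, 0.57 e, is more negative than that at the transition state of the loss of carbon dioxide path, 0.63 e. For C3, which carries the methylene group, the charge on C3 at the transition state of the loss of a ketene path, 0.32 e, is more positive than that at the transition state of the loss of carbon dioxide path, 0.23 e. At the ring oxygen, the charge on O1 at the transition state of the loss of a ketene path, -0.48 e, is more negative than that at the transition state of the loss of carbon dioxide path, -0.41 e.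

Does the charge on O1 at the transition state go along with the barrier here?

In this pair the lower barrier in electronic energy above the reactant at its lowest located minimum at ωB97M-V/def2-TZVP//B3LYP-D3(BJ)/def2-SVP in the gas phase goes with the less negative charge on O1 at the transition state.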